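Two molecules are drawn: an open-chain diene with a cyano group on an inner carbon, and a thiophene ring bearing an aldehyde group. The product is a six-membered ring holding one oxygen, with the thiophene next to that oxygen.

`N#C[C:1]([CH:8]=[CH2:4])=[CH2:9].c1csc([CH:7]=[O:6])c1>>N#C[C:1]1=[CH:8][CH2:4][C@@H:7](c2cccs2)[O:6][CH2:9]1`

Two bonds form, C4-C7 and C9-O6. In the naming used from here on, partner A is `[CH2:4]=[CH:8][C:1](=[CH2:9])C#N`, which bears C1, C4, C8 and C9, and partner B is `[O:6]=[CH:7]c1cccs1`, which bears O6 and C7. In the computed path, at the reactant end of the path the two partners lie side by side in one complex.

Reactant end of the path, transition state, product end: in that order, the Wiberg orders (IAO basis, at B3LYP-D3(BJ)/def2-SVP) of the bonds that change: C4-C7 0.01, 0.32, 0.99; C9-O6 0.01, 0.54, 0.98; C8-C1 1.06, 1.34, 1.79; C4-C8 1.90, 1.51, 1.03; C1-C9 1.78, 1.28, 0.98; C7-O6 1.81, 1.36, 0.94.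

C9-O6 joins the methylene carbon beside the cyano-bearing carbon to the aldehyde oxygen, and C4-C7 joins the other methylene end of the diene to the aldehyde carbon. By the computed orders, of the bonds that form or break, C9-O6, which forms, has come furthest at the transition state, 55% of its change in bond order, and C4-C7, which forms, least, 32%. The synchronicity at the transition state is 0.73: it is counted only over the bonds that form or break (C4-C7 and C9-O6), not over those that only change their order, and 1 would mean that all of them have gone through the same share of their change in bond order.

The diene carbons of partner A and the carbon-oxygen double bond of partner B both have to change shape to close the endo ring of six reacting atoms. The calculation finds that to reach its shape at the transition state partner A needs 27.5 kcal/mol of electronic energy and partner B 9.6 kcal/mol at B3LYP-D3(BJ)/def2-SVP in the gas phase: the larger part of the distortion is partner A's. Against that cost stands an electronic interaction energy of -18.2 kcal/mol between the two distorted partners at the transition state at B3LYP-D3(BJ)/def2-SVP in the gas phase.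

In e, and once more in the order reactant end of the path, transition state, product end, the labelled atoms bear these IAO charges, at B3LYP-D3(BJ)/def2-SVP: C4 -0.27, -0.31, -0.26; C8 -0.13, -0.08, -0.10; C1 -0.03, -0.11, -0.06; C9 -0.23, -0.09, -0.04; C7 0.24, 0.16, 0.09; O6 -0.41, -0.39, -0.39.

C9 is the terminal methylene carbon attached to C1, the carbon that holds the cyano group, and it ends up bonded to the ring oxygen. On the charges, the largest shift toward positive charge among the labelled atoms on the way to the transition state is C9's: 0.14 e.

Reactant end of the path, transition state, product end: in that order, the sum of the Wiberg orders of the changing bonds that end at one atom: C9 (C9-O6 and C1-C9): 1.79, 1.82, 1.96, the transition state's neither the lowest nor the highest of the three by as much as 0.10.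

For this ring closure between the cyano diene and the thiophene aldehyde the calculation gives a barrier in electronic energy above the separated molecules at ωB97M-V/def2-TZVP//B3LYP-D3(BJ)/def2-SVP in the gas phase that comes to 25.2 kcal/mol.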